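In `CC[C:9]1=[CH:3][C:5](=O)[C@@H:4]1F>>CC/[C:9]([CH:3]=[C:5]=O)=[CH:4]/F`, an ethyl group sits on C9, fluorine and one hydrogen on C4, a carbonyl oxygen on C5, and one hydrogen on C3. As drawn, from left to right, this step is an electrocyclic ring opening of a cyclobutenone to a vinylketene. The reactant is a four-membered ring that holds a ketone and one carbon-carbon double bond. The product is an open chain of four carbons with an ethyl branch, a ketene at one end and a fluorine-bearing alkene carbon at the other. C5-C4 breaks, and no atom pair is bonded on the product side that was unbonded on the reactant side. C5-C3 rises to a double bond, and C5 then carries two double bonds, one to oxygen and one to C3. C9-C4 rises to a double bond, and C3-C9 drops to a single bond. C4, a stereocentre in the reactant, is an alkene carbon in the product, with fluorine drawn trans to the ethyl group. A reaction energy is the difference between the reactant and the product, each at its lowest located minimum; all energies are electronic energies in the gas phase; only the level of the energy changes: the geometries are those of B3LYP-D3(BJ)/def2-SVP. The reaction energy of this step is -4.5 kcal/mol at B3LYP-D3(BJ)/def2-SVP, -0.8 kcal/mol at ωB97M-V/def2-TZVP: the reaction energy shifts by +3.7 kcal/mol. Over 919 counted steps of this class, the median shift is +2.6 kcal/mol, with eight of ten between +1.2 kcal/mol and +4.1 kcal/mol; this step, one of those counted, lies inside that span. As to a further step of the class, the estimate of the reaction energy at ωB97M-V/def2-TZVP is the value at B3LYP-D3(BJ)/def2-SVP plus 2.6 kcal/mol, give or take 1.5 kcal/mol (how far the span above reaches from its median); the margin tells how well the one level can stand in for the other in this class, not how accurate either is. Worked on this step, -4.5 kcal/mol plus 2.6 kcal/mol makes -1.9 kcal/mol; at ωB97M-V/def2-TZVP the calculation gives -0.8 kcal/mol, a gap of 1.1 kcal/mol, inside the margin.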